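In `C=[C:8]=[CH:7][C:9](C)(C)[CH:1]=O>>C=[C:8]1[C@@H:7]([CH:1]=O)[C:9]1(C)C`, the bonds to be made are C9-C8 and C1-C7, and the bond to be broken is C9-C1. What is called its class here: steps of two public data sets, computed anew, whose bonds form, break and change in order between the same elements and in the same pattern as this one's.

The reactant `C=[C:8]=[CH:7][C:9](C)(C)[CH:1]=O` is an allene that carries an aldehyde group on a quaternary carbon. Its allene chain runs from an unlabelled terminal methylene carbon through the central carbon C8 to C7, which bears one hydrogen. C7 is singly bonded to C9. Besides C7, C9 bears two methyl groups and the formyl carbon C1, and C1 bears one hydrogen and the carbonyl oxygen. The molecule is open-chain as drawn.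

All four labelled atoms are carbons, and each bond on the list of changes joins two of them. C1-C7 forms and C9-C1 breaks, which takes the formyl group from C9 to C7. C9-C8 forms, and C7-C8 drops to a single bond. The double bond from C8 to the terminal methylene carbon and the carbonyl group of the aldehyde are drawn unchanged on the two sides of the reaction. Reactant and product are isomers, and every hydrogen stays on its carbon. At the saddle point the reacting atoms form a ring of four atoms.

The product `C=[C:8]1[C@@H:7]([CH:1]=O)[C:9]1(C)C` is a methylenecyclopropane, with a new three-membered ring of C7, C8 and C9. In that ring C8 bears the exocyclic methylene group, C7 bears the formyl group and one hydrogen and is a stereocentre as drawn, and C9 bears the two methyl groups.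

Both barriers are electronic energies in the gas phase, counted from the minimum at the reactant end of the path, on geometries from B3LYP-D3(BJ)/def2-SVP. 70.5 kcal/mol at B3LYP/def2-SVP, 68.9 kcal/mol at B3LYP-D3(BJ)/def2-SVP: this step's barrier moves by -1.6 kcal/mol between the two. Over 256 steps of the class, computed alike, that change has a median of -0.5 kcal/mol; its middle eight tenths run from -1.8 kcal/mol to +0.2 kcal/mol: this step lies inside that span. The class's median move, -0.5 kcal/mol, is small: what counts on a next step of this class computed alike is the allowance: the barrier at B3LYP/def2-SVP with the median added came within 1.3 kcal/mol of the barrier at B3LYP-D3(BJ)/def2-SVP in eight of ten or more of these steps. On this step itself 70.5 kcal/mol with the median added gives 70.0 kcal/mol, 1.1 kcal/mol from the 68.9 kcal/mol at B3LYP-D3(BJ)/def2-SVP: within that allowance; with nothing added the two barriers lie 1.6 kcal/mol apart; this step is itself among the 256 steps counted.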